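Let us begin with what the forecaster had on the board: the structures, the bonds that change, the level and the medium, and none of the calculation's numbers. We write the step down as it stands: `COC(=O)[C:6]([C:5](C)=[CH2:4])=[CH2:1].FC(F)[CH:3]=[O:7]>>COC(=O)[C:6]1=[C:5](C)[CH2:4][C@@H:3](C(F)F)[O:7][CH2:1]1`. The step drawn here, read from left to right, is a hetero-Diels-Alder reaction of a diene with a heterodienophile. Here partner A is `[CH2:4]=[C:5](C)[C:6](=[CH2:1])C(=O)OC`, which bears C1, C4, C5 and C6, and partner B is `[O:7]=[CH:3]C(F)F`, which bears C3 and O7.

Reading the drawing, we find the ester group on C6, the methyl group on C5 and the difluoromethyl group on C3. C4-C3 and C1-O7 are the two new bonds, and they close a six-membered ring that holds O7. C5-C6 rises to a double bond inside that ring. C4-C5, C6-C1 and C3-O7 each drop to a single bond.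

The forecaster reasoned that C3 would be the electrophilic end of the carbonyl, with the difluoromethyl group pulling density away. It reasoned that the methyl group on C5 would push density toward C4, and that the ester would make C1 electrophilic. The forecaster concluded that C4-C3 should run ahead of C1-O7. The forecaster pictured C4-C3 partly formed at the transition state and C1-O7 still long. The oxygen would only be beginning to reach C1. The forecaster judged that such a degree of bond formation would make the transition state central. The forecaster thought both partners electron-poor and the orbital match moderate. The forecaster assumed that bringing two molecules together would carry a large entropic cost, and it inferred its barrier from these two points.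

Now to the calculation. The saddle point has a single imaginary frequency of 456i cm-1. Of the stretching of the two forming bonds in the imaginary mode, C4-C3 makes up 57%. At the transition state the reacting atoms form a ring of six atoms, in the endo arrangement. Along the path the bonds change in one stage.

The optimised structure has C4-C3 measuring 2.08 Å at the transition state. The forecast of 2.05 Å for C4-C3 is 0.03 Å shorter than the calculated value and counts as a hit. Turning to the oxygen, we find C1-O7 measuring 2.08 Å. For that bond, the forecast of 2.55 Å for C1-O7 is 0.47 Å longer than the calculated value. Where do these two bonds end up? The closed ring has C4-C3 measuring 1.53 Å at the product end of the path and C1-O7 measuring 1.42 Å.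

For what comes next, the charges are IAO charges and the bond orders are of Wiberg's kind, in the IAO basis, at B3LYP-D3(BJ)/def2-SVP. How far has each bond come? The incoming pair shows C4-C3 with a bond order of 0.42 at the transition state and C1-O7 with a bond order of 0.31. Within the diene we read C5-C6 with a bond order of 1.28, C4-C5 with a bond order of 1.43 and C6-C1 with a bond order of 1.48. The carbonyl shows C3-O7 with a bond order of 1.49. C4-C3 has covered 43% of the way to its product bond order, and C1-O7 has covered 32% of the way to its product bond order. The two forming bonds have made 37% of their change in bond order on average. The blind forecast that the transition state would be central does not hold: this is an early transition state.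

Charge moves between the partners on this path. Partner A has given up 0.22 e of charge at the transition state, and partner B has taken up 0.22 e of charge at the transition state. At the carbonyl carbon we set C3 with a charge of 0.25 e at the reactant end of the path beside C3 with a charge of 0.15 e at the transition state. At the oxygen we set O7 with a charge of -0.34 e at the reactant end of the path beside O7 with a charge of -0.44 e at the transition state.

Now the energies. Unless something else is named, an energy here is a free energy (low modes after Grimme, 1 atm) at ωB97M-V/def2-TZVP on geometries from B3LYP-D3(BJ)/def2-SVP in the gas phase and a barrier is counted from the separated molecules. Which pair of orbitals stands closer? Partner A offers the HOMO of partner A at -6.8 eV at B3LYP-D3(BJ)/def2-SVP, and partner B offers the LUMO of partner B at -1.9 eV at B3LYP-D3(BJ)/def2-SVP. The gap from the HOMO of partner B to the LUMO of partner A at B3LYP-D3(BJ)/def2-SVP, 6.4 eV, is larger than the gap from the HOMO of partner A to the LUMO of partner B at B3LYP-D3(BJ)/def2-SVP, 4.8 eV.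

Reshaping each molecule for the saddle point has its price. The electronic distortion energy of partner B at B3LYP-D3(BJ)/def2-SVP in the gas phase, 11.6 kcal/mol, is smaller than that of partner A, 20.4 kcal/mol. Facing that price stands an electronic interaction energy of -23.9 kcal/mol between the two distorted partners at the transition state at B3LYP-D3(BJ)/def2-SVP in the gas phase. In electronic terms the climb comes to an 8.2 kcal/mol barrier above the separated molecules, in electronic energy at B3LYP-D3(BJ)/def2-SVP in the gas phase. For the whole step we have a reaction energy that comes to -19.5 kcal/mol between the separate, relaxed molecules of the two sides, in free energy (low modes after Grimme, 1 atm) at ωB97M-V/def2-TZVP//B3LYP-D3(BJ)/def2-SVP in the gas phase. The climb in free energy comes out as a 30.3 kcal/mol barrier above the separated molecules, in free energy (low modes after Grimme, 1 atm) at ωB97M-V/def2-TZVP//B3LYP-D3(BJ)/def2-SVP in the gas phase. The blind forecast of 27.0 kcal/mol for the barrier in free energy (low modes after Grimme, 1 atm) above the separated molecules at ωB97M-V/def2-TZVP//B3LYP-D3(BJ)/def2-SVP in the gas phase lies 3.3 kcal/mol under the calculated value.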